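`CO/[CH:1]=[CH:6]/[CH:8]=[CH2:2].C/[CH:4]=[CH:5]/C=O>>CO[C@H:1]1[CH:6]=[CH:8][CH2:2][C@H:4](C)[C@H:5]1C=O`

`[CH2:2]=[CH:8][CH:6]=[CH2:1].C/[CH:4]=[CH:5]/C=O>>C[C@H:4]1[CH2:2][CH:8]=[CH:6][CH2:1][C@@H:5]1C=O`

Each of the two reactions drawn here, read from left to right, is a Diels-Alder reaction.

A single group separates the two reactions: on C1 of the diene, the methoxy member carries a methoxy group, attached through its oxygen, where the hydrogen member carries a hydrogen atom. C1 is a terminal carbon of the diene and gains a new bond, which places the varied group directly on a reacting atom. The diene is methoxybutadiene in the methoxy member and butadiene in the hydrogen member; in both, C1 is double-bonded to C6, C6 is joined to C8, and C8 is double-bonded to the methylene end C2. The partner in both is crotonaldehyde, whose double bond runs between C4, bearing a methyl group, and C5, bearing the formyl group. Two bonds form, C2-C4 and C1-C5, and a ring of six carbon atoms closes. No bond breaks as drawn. C6-C1 drops to a single bond, C2-C8 drops to a single bond, C4-C5 drops to a single bond, and C8-C6 rises to a double bond. Each product is a cyclohexene with its ring double bond at C6-C8, a formyl group on C5 and a methyl group on C4; C1 bears the methoxy group in the methoxy member's product and is a methylene carbon in the hydrogen member's product.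

The geometries come from B3LYP-D3(BJ)/def2-SVP for both levels; for either member a barrier is the height above the separated molecules; the numbers compared are electronic energies in the gas phase; at 1.0 kcal/mol or less a gap counts as too close to call. The barriers at B3LYP-D3(BJ)/def2-SVP are 10.4 kcal/mol for the methoxy member and 12.5 kcal/mol for the hydrogen member, a gap of 2.1 kcal/mol with the methoxy member as the lower. For the methoxy member the barrier at B3LYP-D3(BJ)/def2-TZVP is 14.9 kcal/mol, for the hydrogen member it is 16.9 kcal/mol; between the two lies a gap of 2.0 kcal/mol, the methoxy member being the lower. The change from B3LYP-D3(BJ)/def2-SVP to B3LYP-D3(BJ)/def2-TZVP moves the methoxy member's barrier by +4.5 kcal/mol and the hydrogen member's by +4.4 kcal/mol; the gap between the two, counted as the hydrogen member's barrier less the methoxy member's, changes from +2.1 kcal/mol to +2.0 kcal/mol, by 0.1 kcal/mol. With 3,505 pairs of 3,749 reactions of this class counted, the same change of level moves a barrier by 4.1 kcal/mol in the median and a pair's gap by 0.3 kcal/mol, sizes without sign; eight of ten gaps move by 0.7 kcal/mol or less; of the 2,051 pairs whose gap is called at B3LYP-D3(BJ)/def2-SVP, the order is kept at B3LYP-D3(BJ)/def2-TZVP by 1,809, turned round by 2 and too close to call for 240; the count holds this pair too. As for a further pair of this class, the gap at B3LYP-D3(BJ)/def2-TZVP is usually found within 0.7 kcal/mol of the gap at B3LYP-D3(BJ)/def2-SVP; against a gap's 0.3 kcal/mol, a barrier's own median move is 4.1 kcal/mol: twice as much or more; these numbers are on the change of level alone, not on how true either level is. This pair's gap moves by 0.1 kcal/mol, within the 0.7 kcal/mol that eight of ten keep; the pair's order holds: the methoxy member has the lower barrier at B3LYP-D3(BJ)/def2-SVP and at B3LYP-D3(BJ)/def2-TZVP.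

How often such an estimate holds was counted on some computed cases of the class; for further cases it may hold less often.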